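Student: In `O=C1CC[N+:9](=[CH2:8])[N-:1]1.C[Se][CH:4]=[CH2:7]>>C[Se][C@H:4]1[N:1]2C(=O)CC[N:9]2[CH2:8][CH2:7]1`, what does the transition state look like, and how much energy does it cost to get there?

Tutor: A forecaster shown only these structures would look first at the two ends of the dipole. The methylene carbon C8 should be its electrophilic end, and the negative nitrogen N1 should be its nucleophilic end.

Let us put names to what is drawn before going on. As drawn, from left to right, this step is a 1,3-dipolar cycloaddition of an azomethine imine to an alkene. Partner A is `[CH2:8]=[N+:9]1CCC(=O)[N-:1]1`, which bears N1, C8 and N9, and partner B is `[CH2:7]=[CH:4][Se]C`, which bears C4 and C7. In partner A, C8 is double-bonded to the positively charged N9. N1 carries the negative charge and is bonded to N9 and to the carbonyl carbon of a five-membered ring. In partner B, the methylseleno group is attached to C4, and C7 is the terminal carbon of the alkene. Two bonds form, C8-C7 and N1-C4. In the product, C8-N9 and C7-C4 are drawn as single bonds. The product as drawn holds two five-membered rings.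

Now back to the reasoning from the structures. The forecaster reasoned that the methylseleno group would act as a lone-pair donor. It reasoned that this donor would polarise the alkene toward C7. The forecaster concluded that C8-C7 should lead, since C8 should be the most electron-poor atom of the dipole. It expected N1-C4 to lag, since it mistook C4 for the less electrophilic carbon, though a donor that polarises the alkene toward C7 leaves C4 the more electrophilic of the two. The forecaster expected both bonds to be stretched at the saddle point, with N1-C4 distinctly longer than C8-C7. The forecaster reasoned that the donor would also raise the filled orbital of the alkene. That should shrink the gap to the empty orbital of the dipole and ease the barrier above the complex. With the dipole this polarised, the forecaster expected an early transition state.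

Now we can open the calculation and take one item after another, beginning with the geometry. The optimised saddle point has C8-C7 measuring 2.06 Å at the transition state. The forecast of 2.15 Å for C8-C7 came out 0.09 Å too long, which counts as a hit. Turn next to the other new bond, with N1-C4 measuring 2.49 Å. The forecast of 2.50 Å for N1-C4 came out 0.01 Å too long, which counts as a hit. For a yardstick, the path ends with C8-C7 measuring 1.53 Å at the product end of the path and N1-C4 measuring 1.44 Å.

Lengths are one measure of progress, and bond orders are another. The bond orders are of Wiberg's kind, in the IAO basis and the charges are IAO charges, at B3LYP-D3(BJ)/def2-SVP. The saddle point carries a bond order of 0.47 for C8-C7 at the transition state and a bond order of 0.22 for N1-C4. Among the partners' drawn double bonds, the same structure has a bond order of 1.34 for C8-N9 and a bond order of 1.49 for C7-C4. In terms of progress, C8-C7 has covered 46% of the way to its product bond order, and N1-C4 has covered 22% of the way to its product bond order. On average the two forming bonds stand at 34% of their change in bond order. The blind forecast that the transition state would be early holds: this is an early transition state. Along the path the bonds change in one stage, and along the path N1-C4 lags behind C8-C7.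

Charge crosses between the partners as well. Partner B has given up 0.06 e of charge at the transition state, and partner A has taken up 0.06 e of charge at the transition state.

That leaves your second question, the cost. Unless something else is named, an energy here is an electronic energy at ωB97M-V/def2-TZVP on geometries from B3LYP-D3(BJ)/def2-SVP in the gas phase and a barrier is counted from the complex of the two partners. The transition state computed for this step is the endo one; the exo one lies lower in energy. For the frontier orbitals, the gap from the HOMO of partner B to the LUMO of partner A at B3LYP-D3(BJ)/def2-SVP, 4.0 eV, is smaller than the gap from the HOMO of partner A to the LUMO of partner B at B3LYP-D3(BJ)/def2-SVP, 6.1 eV. Over the whole step, the calculation gives a reaction energy of -37.1 kcal/mol in electronic energy between the minima at the two ends of the path at ωB97M-V/def2-TZVP//B3LYP-D3(BJ)/def2-SVP in the gas phase. Now split the climb into its parts, starting from the separated molecules: the 14.2 kcal/mol of electronic energy to distort partner A, the 10.9 kcal/mol of electronic energy to distort partner B and the electronic interaction energy of -22.8 kcal/mol between them add up to the barrier of 2.3 kcal/mol in electronic energy above the separated molecules at B3LYP-D3(BJ)/def2-SVP in the gas phase. The climb from the complex comes out as a 17.0 kcal/mol barrier in electronic energy above the complex of the two partners at ωB97M-V/def2-TZVP//B3LYP-D3(BJ)/def2-SVP in the gas phase. The blind forecast of 13.0 kcal/mol for the barrier in electronic energy above the complex of the two partners at ωB97M-V/def2-TZVP//B3LYP-D3(BJ)/def2-SVP in the gas phase came out 4.0 kcal/mol too low.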